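Look at what sits on the reacting atoms in `C[S@@:6](=[O:3])[C@:7](C)(C=O)[CH3:9]>>C[S:6][OH:3].C[C:7](C=O)=[CH2:9]`. The step drawn here, read from left to right, is a sulfoxide syn elimination.

What does the reactant `C[S@@](=O)C(C)(C)C=O` carry? Sulfur S6 bears three things as drawn: a methyl group, the doubly bonded oxygen O3 and the carbon C7. And what sits on C7? It is a quaternary carbon: beyond S6 it holds a formyl group, a methyl group that carries no label, and C9. C9 is a methyl carbon too, and one of its three hydrogens is called H9 here. Which atoms react, then? Five of them: O3, S6, C7, C9 and H9. They form a chain as drawn, with O3 on S6, S6 on C7, C7 on C9 and H9 on C9. The formyl group on C7 and the methyl group on S6 stand on both sides of the arrow as drawn.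

Which bonds change? Two bonds break: H9-C9 and C7-S6. One bond forms: H9-O3. C9-C7 rises to a double bond. The single reactant thus gives two molecules. One is `C[S:6][OH:3]`, a sulfenic acid, where S6 now bears the methyl group and a singly bonded O3, and O3 bears the former H9. The other is `[CH2:9]=[C:7](C)C=O`, an unsaturated aldehyde, in which C7 bears the formyl group, the methyl group and the doubly bonded C9, and C9 is a methylene end with its two remaining hydrogens.

Counted from the reactant at its lowest located minimum; in this class one molecule passes through the saddle point; all at B3LYP-D3(BJ)/def2-SVP in the gas phase, the geometries and harmonic frequencies too. The energy that vibrations keep at absolute zero, the zero-point energy, differs between starting point and saddle point: that difference is added. The barrier goes from 15.5 kcal/mol in electronic energy to 12.4 kcal/mol with zero-point energy: by -3.1 kcal/mol. 66 reactions counted for the class: a median correction of -4.0 kcal/mol, four in five between -4.3 kcal/mol and -3.6 kcal/mol. A margin of 0.4 kcal/mol around the electronic barrier less 4.0 kcal/mol took in at least four in five of these reactions: keep it for a further reaction. For this reaction the median correction gives 11.5 kcal/mol, the computed barrier 12.4 kcal/mol: a gap of 0.9 kcal/mol, outside the margin. B3LYP-D3(BJ)/def2-SVP puts this step's electronic barrier too low: on the same geometries ωB97M-V/def2-TZVP gives 31.1 kcal/mol.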